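`Cc1ccc2c(c1)sc(C(=O)N1C[C@@H](C)O[C@@H](C)C1)[c:3]2[Br:4].[Cu:2]<-1([N:1]2CCCC2=O)<-[n]2ccccc2-c2[n]1cccc2`

We start at the copper, where the ring nitrogens of a chelate and the lactam nitrogen N1 sit: `Cc1ccc2c(c1)sc(C(=O)N1C[C@@H](C)O[C@@H](C)C1)[c:3]2[Br:4].[Cu:2]<-1([N:1]2CCCC2=O)<-[n]2ccccc2-c2[n]1cccc2>>[Cu:2]<-1(<-[n]2ccccc2-c2cccc[n]21)([Br:4])([c:3]1c(C(=O)N2C[C@H](O[C@@H](C)C2)C)sc2cc(C)ccc12)[N:1]1C(CCC1)=O`

At the start Cu2 holds bipyridine and a deprotonated pyrrolidinone. The partner is a benzothiophene with a methyl group on its benzene ring, Br4 on C3, and a dimethylmorpholine amide on the next ring carbon. Behind energies and geometries stands OrbMol v2, which is a neural network potential. The two molecules form one complex at the start. At the start the aryl halide lies beside the complex and is not bound to Cu2, so the barrier holds its whole approach. As drawn, Cu2-C3 and Cu2-Br4 form while C3-Br4 breaks. What happens here is an oxidative addition of an aryl halide to a neutral copper complex. All three points were computed with paired spins, as a singlet.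

The forecaster was given the drawing, the kind of step, the method and a note on the starting form, but no number. The forecaster read the centre as about as electron-rich as this metal gets, with the neutral chelate and the anionic nitrogen N1 both pushing density into the carbon-bromine antibonding orbital, yet reaching the oxidised copper still looked costly, and a substantial barrier seemed likely. It mistook the thiophene ring, which in itself is electron-rich, for an electron-poor one, and judged that this ring and the neighbouring amide carbonyl helped a little by stabilising charge at C3, although crowding twisted that amide and the morpholine ring added bulk near Cu2. It reasoned that contact between the arene and the complex probably stabilised the starting minimum and was partly lost on the climb, which raised the barrier measured from it, and that the gas phase offered nothing to carry the charge separating at the transition state. The forecaster expected the product to lie uphill, a crowded copper centre with a weak bond to Br4, though it judged that the strong new Cu2-C3 bond offset much of that cost. From the endothermic step it expected a three-centred, fairly late saddle point, with Cu2-C3 almost formed and C3-Br4 stretched well past its normal length.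

Now we open the calculation and set its energies on the board. OrbMol v2 was fitted to ωB97M-V/def2-TZVPD; a small network taught at that level on similar steps corrected its electronic energies. Zero-point energy is left out of the electronic energies. Counting starts at the starting minimum, with gas-phase electronic energy, save where noted. We read off a climb of 28.7 kcal/mol in electronic energy to the saddle point. Just one starting conformer and arrangement of the partners was followed. The forecast of 28.0 kcal/mol for the barrier in electronic energy turned out 0.7 kcal/mol too low. Alongside it we write 26.9 kcal/mol as the free energy of activation at 298 K and one atmosphere (Grimme's treatment of low modes). Thermal terms stem from the uncorrected potential.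

Next we turn to the end of the step. The end lies 23.1 kcal/mol above the start in electronic energy. In free energy at 298 K the end lies at 21.2 kcal/mol against the start. The guess for end minus start in electronic energy, 10.0 kcal/mol, was 13.1 kcal/mol too low. The board also lists a return barrier of 5.6 kcal/mol in electronic energy.

Now we follow the bonds at the metal, starting with the one that breaks. C3-Br4 passes from 1.88 Å through 2.25 Å at the top of the barrier to 2.88 Å. The guess of 2.20 Å for C3-Br4 in the transition structure came out 0.05 Å too short. Cu2-C3 is 2.02 Å at the top of the barrier and 1.90 Å in the final form. The guess for Cu2-C3 in the transition structure, 1.97 Å, turned out 0.05 Å too short. Cu2-Br4 moves from 2.33 Å at the top of the barrier to 2.29 Å in the final form. At the top of the barrier Cu2-N1 is 1.97 Å, in the final form 1.89 Å. We finish with the angles at Cu2. The angle C3-Cu2-Br4 is 62° at the top of the barrier and 86° in the final form. The angle N1-Cu2-C3 moves from 93° at the top of the barrier to 83° in the final form. Just this step of the cycle was computed. Copper holds one nitrogen of the chelating ligand only loosely at the end of this step.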